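`c1ccc([C:7]#[N+:5][N-:1][C:3](C2CCC2)=[CH2:6])cc1>>c1ccc([C:7]2=[N:5][N:1]=[C:3](C3CCC3)[CH2:6]2)cc1`

`FC(F)[C:3](=[CH2:6])[N-:1][N+:5]#[C:7]c1ccccc1>>FC(F)[C:3]1=[N:1][N:5]=[C:7](c2ccccc2)[CH2:6]1`

The two reactions shown share their class: either one, taken from left to right as drawn, is a 1,5-electrocyclisation of an N-vinyl nitrile imine.

One swap separates the two: the group on C3 is a cyclobutyl ring in the cyclobutyl member and a difluoromethyl group in the difluoromethyl member. Left-hand side, both members: an open chain. A phenyl ring sits on C7, C7 is triple-bonded to N5, N5 carries a formal plus charge, its neighbour N1 carries a formal minus charge, and N1 is singly bonded to C3. C3 holds the swapped group and is double-bonded to the methylene end, C6. Right-hand side, both members: a neutral five-membered ring with no formal charges left. Going round it, the ring atoms are C7, N5, N1, C3 and C6. New on the right is the C7-C6 bond, the one bond that forms, and it closes the ring. Nothing is broken outright: every connection on the left is still there on the right. What differs is how the bonds are drawn. C7-N5 is triple on the left and double on the right, C3-C6 is double on the left and single on the right, and N1-C3 is single on the left and double on the right. The swapped group sits directly on C3 on both sides. C3 is an end of both N1-C3 and C3-C6, and it stands next to C6, an end of the new bond. On the right, C3 is a ring atom and the group stays outside the ring.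

Both reaction energies are defined alike: the difference between the reactant and the product, each at its lowest located minimum, with the left-hand side subtracted; lower means further towards the negative; at 1.0 kcal/mol or less apart, two reaction energies are too close to call; the same structures, those optimised in the gas phase, are used in both media; the reaction energies compared are electronic ones, from the single level B3LYP-D3(BJ)/def2-SVP.

In the gas phase, -39.7 kcal/mol is computed as the reaction energy of the cyclobutyl member, -38.7 kcal/mol as that of the difluoromethyl member: a difference of 1.0 kcal/mol, too close to call.

In a conductor-like polarizable continuum model of toluene the reaction energy of the cyclobutyl member is -41.9 kcal/mol and that of the difluoromethyl member -40.3 kcal/mol: a difference of 1.6 kcal/mol, and the cyclobutyl member lies lower.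

The difluoromethyl member's reaction energy less the cyclobutyl member's equals the energy of an exchange on paper, in which the difluoromethyl member's reaction runs forwards and the cyclobutyl member's backwards.

Putting the conductor-like model of toluene in place of the gas phase shifts the cyclobutyl member's reaction energy by -2.2 kcal/mol and the difluoromethyl member's by -1.6 kcal/mol; with its sign, the difference is +1.0 kcal/mol before and +1.6 kcal/mol after the change, 0.6 kcal/mol apart.

In this class, where 86 pairs of 59 reactions are counted, signs aside, the median is 1.7 kcal/mol for a reaction energy's shift and 0.3 kcal/mol for a difference's change, and 0.5 kcal/mol bounds the change in eight pairs out of ten; of 54 pairs with a lower member in the gas phase, that member is still the lower in the conductor-like model of toluene in 49, the other one in none, and the call is too close in 5; this pair was itself counted.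

If a further pair from the class is to be judged, the difference in the gas phase is kept as the estimate in the conductor-like model of toluene, with 0.5 kcal/mol either way covering eight cases out of ten; the ranking is kept in 49 of 54 ranked pairs; for a single reaction energy the median shift is 1.7 kcal/mol, two times the difference's 0.3 kcal/mol or more; the accuracy of the continuum model is not what these counts test.

Held against that rule, this pair's difference changes by 0.6 kcal/mol, outside the rule's 0.5 kcal/mol; the call is too close in the gas phase; in the conductor-like model of toluene the lower reaction energy belongs to the cyclobutyl member.

How often such an estimate holds was counted on some computed cases of the class; for further cases it may hold less often.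

With the geometries unchanged, a better level, ωB97M-V/def2-TZVP, gives gas-phase reaction energies of -51.2 kcal/mol for the cyclobutyl member and -50.5 kcal/mol for the difluoromethyl member.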